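`C=C/[CH:8]=[N+:2](\C)[CH2-:3].C[C:9]#[C:4]c1ccco1`

Can you walk me through this step, from the two starting molecules to the new ring?

Gladly, and atom by atom. Let us begin with the ring of atoms in which the bonds change. Five atoms make it up: C8, N2, C3, C9 and C4. Keep those labels in view. The step as drawn is `C=C/[CH:8]=[N+:2](\C)[CH2-:3].C[C:9]#[C:4]c1ccco1>>C=C[C@H:8]1[N:2](C)[CH2:3][C:9](C)=[C:4]1c1ccco1`. As drawn, from left to right, this step is a 1,3-dipolar cycloaddition of an azomethine ylide to an alkyne.

Take the ylide first, `C=C/[CH:8]=[N+:2](\C)[CH2-:3]`. N2 carries a positive formal charge and a methyl group. It is double-bonded to C8 and single-bonded to C3. C3, a methylene end, carries the negative formal charge. C8 holds one hydrogen and a vinyl group. These three atoms give the ring a chain of three.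

Now the alkyne, `C[C:9]#[C:4]c1ccco1`. Its triple bond joins C9, which carries a methyl group, to C4, which carries a furan ring through the carbon next to its oxygen. These two atoms give the ring its remaining members.

You can read the new bonds straight off the labels: two bonds form, C8-C4 and C3-C9. C8-N2 drops to a single bond. C4-C9, triple on the left of the arrow, stands as a double bond on the right, inside the new ring. In the product, `C=C[C@H:8]1[N:2](C)[CH2:3][C:9](C)=[C:4]1c1ccco1`, N2 and C3 are neutral, and C8 still holds the vinyl group.

What the drawing leaves open needs the calculation. What follows is electronic energy at B3LYP-D3(BJ)/def2-SVP in the gas phase, with each barrier counted from the complex of the two partners, wherever nothing else is named. By bond order is meant the Wiberg bond order in the IAO basis, by charge the IAO charge.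

Where does the transition state lie? 19% of the stretch of the path in which the bonds change lies before the transition state. The calculation gives that saddle point a 5.4 kcal/mol barrier in electronic energy above the complex of the two partners at B3LYP-D3(BJ)/def2-SVP in the gas phase. Beside it stands a 7.1 kcal/mol barrier in electronic energy above the complex of the two partners at ωB97M-V/def2-TZVP//B3LYP-D3(BJ)/def2-SVP in the gas phase.

How far have the two forming bonds come at the transition state? At the transition state the two forming bonds stand, on average, at 18% of their change in bond order; under 40% counts as early and over 60% as late, so it is early; the per cent of the stretch measures something else, the place on the way.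

Now look at C3 with C9 and at C8 with C4. 26% into the stretch of the path in which the bonds change, the electronic energy at B3LYP-D3(BJ)/def2-SVP in the gas phase stands at 4.8 kcal/mol above the complex of the two partners; C8-C4 is 2.71 Å long (bond order 0.15), C3-C9 is 2.17 Å long (0.39).

Do the two new bonds change together or one after the other? Along the path C8-C4 lags behind C3-C9. C3-C9 reaches half of its change at 31% of the stretch of the path in which the bonds change, and C8-C4 reaches half of its change at 64% of that stretch. Along the path the bonds change in one stage.

Return to the same atom pairs, C8 with C4 and C3 with C9. 98% into the stretch of the path in which the bonds change, the electronic energy at B3LYP-D3(BJ)/def2-SVP in the gas phase stands at 46.8 kcal/mol below the complex of the two partners; C8-C4 is 1.58 Å long (bond order 0.91), C3-C9 is 1.53 Å long (0.98).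

The path goes on beyond the point at 98% of that stretch: the energy there is still 20.7 kcal/mol above the minimum at the product end of the path. The step as a whole comes to a -67.5 kcal/mol reaction energy in electronic energy between the minima at the two ends of the path at B3LYP-D3(BJ)/def2-SVP in the gas phase.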